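Notes to self on `C[C:9]#[N+:8][O-:5].COC(=O)[C:4](Br)=[CH2:1]>>COC(=O)[C@:4]1(Br)[C:9](C)=[N:8][O:5][CH2:1]1`. Start with the drawn structures. In `C[C:9]#[N+:8][O-:5]` a methyl group sits on C9, N8 carries the formal positive charge and O5 the formal negative one. In `COC(=O)[C:4](Br)=[CH2:1]` C4 carries both the bromine and the methyl ester group, while C1 is a plain methylene end. In the product `COC(=O)[C@:4]1(Br)[C:9](C)=[N:8][O:5][CH2:1]1` two new bonds have appeared: C9-C4 forms and O5-C1 forms. C9-N8 drops to a double bond and C4-C1 drops to a single bond. The reacting atoms make a ring of five atoms at the saddle point, and there the ester carbonyl group is s-cis to the reacting C4-C1 double bond.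

How high is the barrier, and how does the number depend on the way it is quoted? The convention has to be fixed before any number: what follows is electronic energy at ωB97M-V/def2-TZVP on geometries from B3LYP-D3(BJ)/def2-SVP in the gas phase wherever nothing else is named, with each barrier counted from the separated molecules. On that footing the saddle point has a barrier in electronic energy above the separated molecules at ωB97M-V/def2-TZVP//B3LYP-D3(BJ)/def2-SVP in the gas phase that comes to 11.1 kcal/mol.

Now the kind of energy, one correction at a time. For the zero-point step, going from electronic energy to electronic energy with zero-point energy at B3LYP-D3(BJ)/def2-SVP in the gas phase moves the barrier, counted from the separated molecules, by 0.9 kcal/mol, which counts as about the same. For the thermal step, going from electronic energy to enthalpy at B3LYP-D3(BJ)/def2-SVP in the gas phase moves the barrier, counted from the separated molecules, by 0.3 kcal/mol, which counts as about the same. The free energy of activation is the difference in free energy between the saddle point and the chosen starting point, and it is the quantity that enters a rate expression. The calculation yields a barrier in free energy (harmonic, 1 atm) above the separated molecules at ωB97M-V/def2-TZVP//B3LYP-D3(BJ)/def2-SVP in the gas phase that comes to 24.1 kcal/mol. As a shift, going from electronic energy to free energy (harmonic, 1 atm) at B3LYP-D3(BJ)/def2-SVP in the gas phase raises the barrier, counted from the separated molecules, by 13.0 kcal/mol. With the other treatment of the low modes comes a barrier in free energy (low modes after Grimme, 1 atm) above the separated molecules at ωB97M-V/def2-TZVP//B3LYP-D3(BJ)/def2-SVP in the gas phase that comes to 24.5 kcal/mol. With the standard state changed, the harmonic value is a barrier in free energy (harmonic, 1 M) above the separated molecules at ωB97M-V/def2-TZVP//B3LYP-D3(BJ)/def2-SVP in the gas phase that comes to 22.2 kcal/mol.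

What do other levels make of the same geometries? Side by side, keeping the structures of the saddle point and of the minima on both sides as B3LYP-D3(BJ)/def2-SVP gave them, the barrier in electronic energy above the separated molecules in the gas phase is 7.1 kcal/mol at B3LYP-D3(BJ)/def2-SVP, 14.6 kcal/mol at B3LYP/6-31G(d), 10.3 kcal/mol at M06-2X/6-31G(d), 9.7 kcal/mol at PBE0-D3(BJ)/def2-TZVP and 11.1 kcal/mol at ωB97M-V/def2-TZVP. As shifts: set against B3LYP-D3(BJ)/def2-SVP, B3LYP/6-31G(d)//B3LYP-D3(BJ)/def2-SVP raises the barrier, counted from the separated molecules, by 7.5 kcal/mol, both in electronic energy in the gas phase. Next, set against B3LYP-D3(BJ)/def2-SVP, M06-2X/6-31G(d)//B3LYP-D3(BJ)/def2-SVP raises the barrier, counted from the separated molecules, by 3.3 kcal/mol, both in electronic energy in the gas phase. Then, set against B3LYP-D3(BJ)/def2-SVP, PBE0-D3(BJ)/def2-TZVP//B3LYP-D3(BJ)/def2-SVP raises the barrier, counted from the separated molecules, by 2.6 kcal/mol, both in electronic energy in the gas phase.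

The solvent models close the notes. For acetonitrile, going from the gas phase to a conductor-like polarizable continuum model of acetonitrile at B3LYP-D3(BJ)/def2-SVP, in electronic energy, raises the barrier, counted from the separated molecules, by 2.2 kcal/mol, and going from the gas phase to the SMD (solvation model based on density) continuum model of acetonitrile at B3LYP-D3(BJ)/def2-SVP, in electronic energy, raises the barrier, counted from the separated molecules, by 1.9 kcal/mol. For toluene, going from the gas phase to a conductor-like polarizable continuum model of toluene at B3LYP-D3(BJ)/def2-SVP, in electronic energy, raises the barrier, counted from the separated molecules, by 1.2 kcal/mol, and going from the gas phase to the SMD (solvation model based on density) continuum model of toluene at B3LYP-D3(BJ)/def2-SVP, in electronic energy, raises the barrier, counted from the separated molecules, by 1.8 kcal/mol.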